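`CC[C:4]([C-:1](S(C)(=O)=O)[N+:2](C)=[CH2:9])=[O:5]`

C9-O5 is the bond I have to make in `CC[C:4]([C-:1](S(C)(=O)=O)[N+:2](C)=[CH2:9])=[O:5]>>CC[C:4]1=[C:1](S(C)(=O)=O)[N:2](C)[CH2:9][O:5]1`. The step drawn here, read from left to right, is a ring closure of an acyl azomethine ylide to a 4-oxazoline. I start with the left side and go atom by atom. C1 carries the formal minus charge and N2 the formal plus charge. N2 is double-bonded to C9, a methylene end, and it also carries a methyl group. C1 holds the methylsulfonyl group and is joined to C4. C4 carries an ethyl group and is double-bonded to O5. That gives me a chain of five atoms: O5, C4, C1, N2, C9. O5 and C9 are its two ends, so a ring closes when they bond.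

Now the right side. The product holds a five-membered ring. Walking round it, I meet C4, C1, N2, C9 and O5, then C4 again. The formal charges are gone. Nothing leaves the molecule; both sides have the same atoms. N2-C9 drops to a single bond. C4-O5 drops to a single bond. C1-C4 rises to a double bond. That is my drawn picture, and I commit to it.

Before I go on, I fix my terms: the charges are IAO charges and the bond orders are of Wiberg's kind, in the IAO basis, at B3LYP-D3(BJ)/def2-SVP. My questions are plain. How close are O5 and C9 at the transition state? How far has the new bond come there? Where do the bonds along the chain stand? What happens to the charges on the two ends?

I take the distance now. The optimised transition state has a C9-O5 distance of 2.10 Å at the transition state. I set beside it a C9-O5 distance of 1.45 Å at the product end of the path.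

Next, the bond orders. The new bond stands at a bond order of 0.32 for C9-O5 at the transition state. Then C9-O5 has made 27% of its change in bond order. Along the chain I read a bond order of 1.33 for C1-C4, a bond order of 1.49 for N2-C9 and a bond order of 1.50 for C4-O5. Where does this place the saddle point between reactant and product? The transition state is early.

Now the two ends of the new bond. O5 goes with a charge of -0.49 e on O5 at the reactant end of the path and a charge of -0.45 e on O5 at the transition state. C9 goes with a charge of -0.10 e on C9 at the reactant end of the path and a charge of -0.03 e on C9 at the transition state.

That leaves the energies. For these, unless something else is named, an energy here is a free energy (low modes after Grimme, 1 atm) at ωB97M-V/def2-TZVP on geometries from B3LYP-D3(BJ)/def2-SVP in the gas phase and a barrier is counted from the minimum at the reactant end of the path. How high is the climb? The calculation gives a barrier of 1.5 kcal/mol in free energy (low modes after Grimme, 1 atm) above the minimum at the reactant end of the path at ωB97M-V/def2-TZVP//B3LYP-D3(BJ)/def2-SVP in the gas phase. Where does the step end? The ring closes with a reaction energy that comes to -15.9 kcal/mol in free energy (low modes after Grimme, 1 atm) between the minima at the two ends of the path at ωB97M-V/def2-TZVP//B3LYP-D3(BJ)/def2-SVP in the gas phase.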